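`FC(F)(F)c1ccc([N:4]=[N+:1]=[N-:3])cc1.C/[CH:7]=[CH:8]/[N+](=O)[O-]>>C[C@H:7]1[N:4](c2ccc(C(F)(F)F)cc2)[N:1]=[N:3][C@@H:8]1[N+](=O)[O-]`

`FC(F)(F)c1ccc([N:4]=[N+:1]=[N-:3])cc1.C/[CH:7]=[CH:8]/C>>C[C@H:7]1[N:4](c2ccc(C(F)(F)F)cc2)[N:1]=[N:3][C@@H:8]1C`

The pair shown is made of two reactions of a single class: from left to right as drawn, a 1,3-dipolar cycloaddition of an azide to an alkene each time.

The single change between the two reactions is the group on C8: a nitro group in the nitro member, a methyl group in the methyl member. The left-hand side of each reaction holds two separate molecules. One is an aryl azide, the same in both members: a chain of three nitrogens, N4, N1 and N3, with N4 bound to a benzene ring that carries a trifluoromethyl group para to it, N1 formally positive and N3 formally negative. The other is an open-chain alkene with a trans double bond C7-C8, a methyl group on C7 and the varied group on C8. The right-hand side of each reaction holds one molecule, a five-membered ring of the atoms C7, N4, N1, N3 and C8. Two bonds are new there: N4-C7 forms, and N3-C8 forms. C7-C8 drops to a single bond, and so does N1-N4. No connection between two atoms is gone. On this side N1 and N3 carry no formal charge. The varied group sits directly on C8, an atom whose bonds change: on the left-hand side at one end of the double bond, on the right-hand side on a ring carbon bound to N3. C7, the carbon of the other new bond, stands next to C8.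

Two reaction energies within 1.0 kcal/mol of each other are too close to call; otherwise the more negative one is named as the lower; one definition serves both members: right-hand side less left-hand side, taken between the separate, relaxed molecules of the two sides; gas phase and electronic energy are common to the four reaction energies; the four numbers rest on the structures optimised at B3LYP-D3(BJ)/def2-SVP.

The reaction energies at M06-2X/def2-TZVP are -23.8 kcal/mol (the nitro member) and -29.7 kcal/mol (the methyl member), so that the methyl member lies 5.9 kcal/mol lower.

At ωB97M-V/def2-TZVP, -27.6 kcal/mol is computed as the reaction energy of the nitro member, -32.9 kcal/mol as that of the methyl member: a difference of 5.3 kcal/mol, and the methyl member lies lower.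

Run the methyl member's reaction forwards and the nitro member's backwards, on paper: the energy of that exchange is the methyl member's reaction energy less the nitro member's.

Between M06-2X/def2-TZVP and ωB97M-V/def2-TZVP the shifts in reaction energy are -3.8 kcal/mol for the nitro member, -3.2 kcal/mol for the methyl member: the difference goes from -5.9 kcal/mol to -5.3 kcal/mol, a change of 0.6 kcal/mol.

For 490 pairs from 505 reactions of the class, signs aside, the median is 3.4 kcal/mol for a reaction energy's shift and 0.2 kcal/mol for a difference's change, and 0.4 kcal/mol bounds the change in eight pairs out of ten; ranking is possible at M06-2X/def2-TZVP for 333 pairs: at ωB97M-V/def2-TZVP the ranking comes out the same in 317, opposite in none, too close to call in 16; that count includes this pair.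

If the pair is a new one of this class, no correction is applied: the difference at M06-2X/def2-TZVP is taken over at ωB97M-V/def2-TZVP, and eight times out of ten that misses by 0.4 kcal/mol or less; of the 333 ranked pairs the ranking survives in 317; for a single reaction energy the median shift is 3.4 kcal/mol, two times the difference's 0.2 kcal/mol or more; whether either level is right in itself, these counts do not say.

In this pair the difference changes by 0.6 kcal/mol, outside the rule's 0.4 kcal/mol; the ranking is the same both times: the methyl member lies lower at M06-2X/def2-TZVP and at ωB97M-V/def2-TZVP.

How often such an estimate holds was counted on some computed cases of the class; for further cases it may hold less often.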